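`C[N-:9][N+:1]#[C:2]c1ccc([N+](=O)[O-])cc1.C[C:6]#[CH:4]>>C[n:9]1[n:1][c:2](-c2ccc([N+](=O)[O-])cc2)[cH:4][c:6]1C`

`C[N-:9][N+:1]#[C:2]c1ccc([N+](=O)[O-])cc1.CS[C:6]#[CH:4]>>CS[c:6]1[n:9](C)[n:1][c:2](-c2ccc([N+](=O)[O-])cc2)[cH:4]1`

Read from left to right, both reactions drawn here are of one class: each is a 1,3-dipolar cycloaddition of a nitrile imine to an alkyne.

The nitrile imine is the same in both reactions. A methyl group sits on N9, which carries the negative charge; N9 is joined to N1, which carries the positive charge; and N1 is triple-bonded to C2. C2 holds a phenyl ring with a nitro group in the para position. The partner is a terminal alkyne in each case, with a hydrogen on C4 and a substituent on C6.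

In the methyl member and the methylthio member alike, two bonds form: C2-C4 and N9-C6. Every atom of the two reactants ends up in the product. As drawn, C2-N1 and C4-C6 start as triple bonds and end as bonds of a ring.

The one group that is changed sits on C6: a methyl group in the methyl member, and a methylthio group, attached through its sulfur, in the methylthio member. C6 gains a bond to N9, which places the changed group directly on a reacting atom. The nitro group stands further off, on the phenyl ring at C2.

Each product is a pyrazole, with a ring of five atoms: N9, N1, C2, C4 and C6. In it, C2 bears the nitrophenyl group, C4 its hydrogen, and C6 the changed group, right beside the methyl group on N9.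

No lower barrier is named where the two lie within 1.0 kcal/mol; for either member a barrier is the height above the separated molecules; electronic energy and the gas phase apply to every barrier here; no structure is optimised anew for either level: the geometries are those of B3LYP-D3(BJ)/def2-SVP.

The methyl member's barrier stands at 9.8 kcal/mol and the methylthio member's at 6.6 kcal/mol at M06-2X/def2-TZVP; between the two lies a gap of 3.2 kcal/mol, the methylthio member being the lower.

At ωB97M-V/def2-TZVP the calculation gives 6.9 kcal/mol for the methyl member and 3.8 kcal/mol for the methylthio member; the gap is 3.1 kcal/mol, and the lower barrier is the methylthio member's.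

The change from M06-2X/def2-TZVP to ωB97M-V/def2-TZVP moves the methyl member's barrier by -2.9 kcal/mol and the methylthio member's by -2.8 kcal/mol; taken as the methylthio member's barrier less the methyl member's, the gap is -3.2 kcal/mol at M06-2X/def2-TZVP and -3.1 kcal/mol at ωB97M-V/def2-TZVP, a move of 0.1 kcal/mol.

Over 97 counted pairs, made of 120 reactions of this class, a single barrier moves by a median of 1.6 kcal/mol, the gap of a pair by a median of 0.2 kcal/mol, signs left aside; eight of ten gaps stay within 0.6 kcal/mol; where the gap is called at M06-2X/def2-TZVP, in 60 pairs, the order holds at ωB97M-V/def2-TZVP in 56, turns in none and is too close to call in 4; this pair is one of those counted.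

If a further pair of this class is in question, the gap at ωB97M-V/def2-TZVP is estimated as the gap at M06-2X/def2-TZVP, plus or minus 0.6 kcal/mol in eight cases of ten; a single barrier is another matter: its median move, 1.6 kcal/mol, is at least twice the gap's, 0.2 kcal/mol; these numbers are on the change of level alone, not on how true either level is.

Here the gap moves by 0.1 kcal/mol, which is within the allowance of 0.6 kcal/mol; the pair's order holds: the methylthio member has the lower barrier at M06-2X/def2-TZVP and at ωB97M-V/def2-TZVP.

How often such an estimate holds was counted on some computed cases of the class; for further cases it may hold less often.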